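A: Start from the drawing, `O[C@@H:8]([CH2:6][CH:9]=[CH2:2])[CH:7]=[CH2:4]`. The carbinol carbon C8 carries the hydroxyl group, a vinyl group through C7 and C4, and an allyl chain through C6, C9 and C2.

B: Six carbons in a row, then, with a double bond at each end. Which bonds must change to reach `O/[CH:8]=[CH:7]\[CH2:4][CH2:2][CH:9]=[CH2:6]`?

A: C6-C8 breaks and C2-C4 forms. C9-C6 rises to a double bond and C8-C7 rises to a double bond. C2-C9 drops to a single bond, and C7-C4 drops to a single bond. The reacting atoms form a ring of six atoms at the transition state, and its shape is a chair. In the product the hydroxyl group stands on the C8 end of a double bond.

B: What would one expect for the height of the saddle point, from the structures alone?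

A: The forecaster reasoned that the oxygen lone pairs could donate into C8 while its bond to the chain is given up. It thought that this help would stay limited in a neutral alcohol. The chair was expected to add no extra cost.

B: And for the energy of the reaction?

A: The forecaster argued that one sigma bond and two pi bonds are traded for another such set, so that the driving force should be small. It expected some gain from the oxygen lone pair conjugating with the new double bond, and it mistakenly expected a further gain from a less branched chain, though the carbon chain is unbranched in both reactant and product.

B: Fix the convention before any energy.

A: Here the level is ωB97M-V/def2-TZVP//B3LYP-D3(BJ)/def2-SVP in the gas phase and the energies are given in electronic energy, unless something else is named; a barrier is counted from the reactant at its lowest located minimum. The calculation gives a 37.6 kcal/mol barrier in electronic energy above the reactant at its lowest located minimum at ωB97M-V/def2-TZVP//B3LYP-D3(BJ)/def2-SVP in the gas phase.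

B: How did the guess stand?

A: On the barrier, the blind forecast of 31.0 kcal/mol for the barrier in electronic energy above the reactant at its lowest located minimum at ωB97M-V/def2-TZVP//B3LYP-D3(BJ)/def2-SVP in the gas phase came out 6.6 kcal/mol too low. On the energy of the reaction, the blind forecast of -5.0 kcal/mol for the reaction energy in electronic energy between the separate, relaxed molecules of the two sides at ωB97M-V/def2-TZVP//B3LYP-D3(BJ)/def2-SVP in the gas phase came out 0.4 kcal/mol too low, which counts as a hit.

B: Is the count different from the minimum where the path ends?

A: From there the calculation gives a 37.6 kcal/mol barrier in electronic energy above the minimum at the reactant end of the path at ωB97M-V/def2-TZVP//B3LYP-D3(BJ)/def2-SVP in the gas phase.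

B: What do the other levels give?

A: The calculation finds that on this one geometry the barrier in electronic energy above the reactant at its lowest located minimum in the gas phase comes to 31.0 kcal/mol at B3LYP-D3(BJ)/def2-SVP, 35.6 kcal/mol at M06-2X/def2-SVP, 37.5 kcal/mol at ωB97X-D/def2-SVP and 37.6 kcal/mol at ωB97M-V/def2-TZVP. Against the geometry's own level, going from B3LYP-D3(BJ)/def2-SVP to M06-2X/def2-SVP//B3LYP-D3(BJ)/def2-SVP, in electronic energy in the gas phase, raises the barrier by 4.6 kcal/mol. Likewise, going from B3LYP-D3(BJ)/def2-SVP to ωB97X-D/def2-SVP//B3LYP-D3(BJ)/def2-SVP, in electronic energy in the gas phase, raises the barrier by 6.5 kcal/mol.

B: And a surrounding medium?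

A: For one continuum, going from the gas phase to a conductor-like polarizable continuum model of toluene at B3LYP-D3(BJ)/def2-SVP, in electronic energy, moves the barrier by 0.2 kcal/mol, which counts as about the same. For the other, going from the gas phase to a conductor-like polarizable continuum model of acetonitrile at B3LYP-D3(BJ)/def2-SVP, in electronic energy, moves the barrier by 0.3 kcal/mol, which counts as about the same.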